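Here are the structures the forecaster saw, and you see them too: `CC(C)[C@H]1[N:7](CC=C)CCc2c1scc2.N(C([CH2:8][Cl:2])=O)C>>C=CC[N@+:7]1([CH2:8]C(=O)NC)CCc2ccsc2[C@H]1C(C)C.[Cl-:2]`. What comes to mind first? The forecaster thought of charge: two neutral molecules should give a cation and a chloride ion, and pulling those apart would be costly. The step is a substitution of halide by a tertiary amine. The forecaster reasoned that this cost would make the transition state late and strongly polar, and that it would raise the barrier.

What should bring the barrier down? The forecaster argued that the amide carbonyl next to C8 would activate that carbon. It expected the amide hydrogen to lean toward Cl2 and help the departing chloride. The forecaster also judged that a tertiary amine should be a good nucleophile and good at carrying positive charge.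

And what should push back? The forecaster reasoned that the isopropyl group beside N7 and the rigid ring frame would make it hard for N7 to take on a fourth substituent, and that this penalty should offset part of the gain. The forecaster concluded that the gain should outweigh the penalty.

Now you ask about the two bonds. The forecaster expected the late character to stretch C8-Cl2 strongly, and it reasoned that the amide hydrogen's help would favour this stretching. It expected N7-C8 to be fairly advanced but somewhat long because of the isopropyl group.

Let us turn to the calculation. Both energies and geometries come from OrbMol v2, a neural network potential. Gas-phase electronic energy is meant, measured from the complex of the two partners, save where noted.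

How high is the step, then? The computation yields a barrier that comes to 31.4 kcal/mol. The blind guess of 23.0 kcal/mol for the barrier proved 8.4 kcal/mol too low. The path began from one starting conformer.

What do you see of the two bonds at the saddle point? GFN2-xTB supplied the Wiberg bond orders and the charges. There you find an N7-C8 bond order of 0.38 in the transition state and a C8-Cl2 bond order of 0.48.

Take the breaking bond now. Compare C8-Cl2 measuring 1.79 Å at the start of the path with C8-Cl2 measuring 2.34 Å in the transition structure. The guess of 2.35 Å for C8-Cl2 ended up 0.01 Å too long.

And the new bond? Look at N7-C8 measuring 1.50 Å at the path's end beside N7-C8 at 2.03 Å at the transition state. The guess of 2.00 Å for N7-C8 turned out 0.03 Å too short. The potential imitates ωB97M-V/def2-TZVPD.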